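The forecaster could see the drawn structures, the list of bonds that change, and nothing of the calculation itself. The reactant is `O[C@H]1[C@@H]2[N:2]3[C@H:6]1[CH2:8][C@H:1]23`, a compact cage in which N2, C1, C8 and C6 make up a four-membered ring. The product is `O[C@@H]([C@@H]1[N:2]=[CH:1]1)[CH:6]=[CH2:8]`, a single molecule with one three-membered ring and an open vinyl group. Reading one drawing against the other, C1-C8 breaks and C6-N2 breaks. C8-C6 rises to a double bond and becomes the vinyl group. C1-N2 rises to a double bond inside the three-membered ring that remains. The four reacting atoms form a ring of four at the transition state. The hydroxyl group is bonded to the carbon next to C6 and takes no part in the bond changes.

From these drawings the forecaster reasoned that opening the small fused rings should release a great deal of energy. It reasoned that a product much more stable than the reactant should give an early transition state, with both breaking bonds expected to be only moderately stretched. The forecaster thought that splitting a four-membered ring into two double bonds in one flat, even motion should be unfavourable, so it expected the two bonds to stretch unevenly. The forecaster mistakenly judged the carbon-carbon bond C1-C8 to be the weaker of the two in the reactant, where the strained ring-fusion bond C6-N2 is in fact the weaker, and it argued that the growing double bond at C1 should help C1-C8 to give way. It therefore expected C1-C8 to be the more stretched of the two at the transition state, with C6-N2 expected to be the shorter one. For the barrier, the forecaster reasoned that the energy stored in the cage should bring the height below that of an ordinary four-membered ring, while the unfavourable ring splitting should keep it from being small.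

The data set of Grambow, Pattanaik and Green gives the saddle point and the energies at B97-D3/def2-mSVP: electronic energies with zero-point energy in the gas phase, each side as the set optimised it. Ours, at B3LYP-D3(BJ)/def2-SVP on the set's geometries, are the bond orders (Wiberg, IAO basis), the IAO charges and any energy named at that level. The set checked that the motion of the imaginary mode fits the bonds that change, and it reports no path followed down from the saddle point.

The two breaking bonds are the place to look first. In the reactant the calculation gives C1-C8 at 1.52 Å in the reactant and C6-N2 at 1.58 Å. The saddle point shows 1.93 Å for C1-C8 and 2.16 Å for C6-N2 at the transition state. The bond orders speak to the same two bonds: the bond order of C1-C8 at the transition state, 0.43, is larger than that of C6-N2, 0.18. On how much of its change each has made: C1-C8 has made 58% of its change in bond order at the transition state, and C6-N2 has made 81% of its change in bond order. For the pair as a whole, the two breaking bonds have made 70% of their change in bond order on average. The two bonds that become double bonds appear in the calculation as C8-C6 with a bond order of 1.24 and C1-N2 with a bond order of 1.12. The charge on nitrogen is worth a glance as well. The calculation gives N2 with a charge of -0.33 e in the reactant and N2 with a charge of -0.53 e at the transition state.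

Now the energies. For the ring opening the calculation gives a barrier of 68.7 kcal/mol above the reactant. Between the cage and the open product it finds a reaction energy of -2.7 kcal/mol. At this level the calculation shows a smaller release of energy than was forecast. For the way back it gives a 71.3 kcal/mol reverse barrier above the product.

That leaves the verdicts, item by item. On the carbon-carbon bond: the blind forecast of 2.15 Å for C1-C8 at the transition state is 0.22 Å longer than the calculated value. On the carbon-nitrogen bond: the forecast of 2.00 Å for C6-N2 is 0.16 Å shorter than the calculated value. On the position of the saddle point: the blind forecast that the transition state would be early does not hold: the transition state is late. On the height of the barrier: the blind forecast of 28.0 kcal/mol for the barrier lies 40.7 kcal/mol under the calculated value.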